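`O=c1o[cH:1][cH:3][cH:5][cH:2]1.C1CC1[CH:6]=[CH2:7]>>O=C1O[C@@H:1]2[CH:3]=[CH:5][C@H:2]1[C@@H:6](C1CC1)[CH2:7]2`

`O=c1o[cH:1][cH:3][cH:5][cH:2]1.CN(C)C(=O)[CH:6]=[CH2:7]>>CN(C)C(=O)[C@H:6]1[C@@H:2]2C(=O)O[C@@H:1]([CH:3]=[CH:5]2)[CH2:7]1`

Each of the two reactions drawn here, read from left to right, is a Diels-Alder reaction of a 2-pyrone with an alkene.

Only change between the structures: the group on C6 of the alkene. The cyclopropyl member has a three-membered carbon ring on C6, joined through one ring carbon. The dimethylcarbamoyl member has a carbonyl carbon there, carrying its oxygen and a nitrogen with two methyl groups. In both, the changed group sits directly on an atom that gains a bond. C7, the other alkene carbon, is a bare methylene end. The partner is the same pyrone in both: a six-membered ring, and going round it from the ring carbonyl carbon come the ring oxygen, C1, C3, C5 and C2. Two bonds form, the same two in both members: C2-C6 and C1-C7. Nothing breaks as drawn. In the pyrone, C3-C1 drops to a single bond, C2-C5 drops to a single bond and C5-C3 rises to a double bond. In the alkene, C6-C7 drops to a single bond. Each product is a bridged bicyclic lactone with C1 and C2 as bridgeheads, linked by three two-atom bridges: C3 and C5, C6 and C7, and the ring oxygen with the carbonyl carbon. The changed group stays on C6, next to bridgehead C2.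

The zero of both barriers is the separated molecules; the numbers compared are electronic energies in the gas phase; each structure is the one optimised at B3LYP-D3(BJ)/def2-SVP, whatever the level of its energy; gaps of 1.0 kcal/mol or less are left uncalled.

The barriers at B3LYP-D3(BJ)/def2-SVP are 16.4 kcal/mol for the cyclopropyl member and 9.5 kcal/mol for the dimethylcarbamoyl member; the gap is 6.9 kcal/mol, and the lower barrier is the dimethylcarbamoyl member's.

For the cyclopropyl member the barrier at ωB97M-V/def2-TZVP is 20.4 kcal/mol, for the dimethylcarbamoyl member it is 14.0 kcal/mol: the dimethylcarbamoyl member has the lower barrier, by 6.4 kcal/mol.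

The barriers move by +4.0 kcal/mol for the cyclopropyl member and by +4.5 kcal/mol for the dimethylcarbamoyl member between B3LYP-D3(BJ)/def2-SVP and ωB97M-V/def2-TZVP: the gap (the dimethylcarbamoyl member's barrier less the cyclopropyl member's) goes from -6.9 kcal/mol to -6.4 kcal/mol and so moves by 0.5 kcal/mol.

Across 178 counted pairs of 125 reactions in this class, the same change of level moves a barrier by 4.4 kcal/mol in the median and a pair's gap by 0.5 kcal/mol, sizes without sign; eight of ten gaps move by 1.1 kcal/mol or less; of the 128 pairs whose gap is called at B3LYP-D3(BJ)/def2-SVP, the order at ωB97M-V/def2-TZVP is the same in 114, the reverse in 1 and too close to call in 13; the count takes in this pair too.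

When a further pair of the class is taken up, carry the gap over from B3LYP-D3(BJ)/def2-SVP to ωB97M-V/def2-TZVP unchanged and allow 1.1 kcal/mol, which covers eight cases of ten; the barriers themselves move at least twice as far: 4.4 kcal/mol in the median against 0.5 kcal/mol; how true either level is lies outside these numbers.

This pair's own move of the gap, 0.5 kcal/mol, lies within the 1.1 kcal/mol that covers eight cases of ten; and the order stands: the lower barrier is the dimethylcarbamoyl member's at B3LYP-D3(BJ)/def2-SVP and at ωB97M-V/def2-TZVP.

How often such an estimate holds was counted on some computed cases of the class; for further cases it may hold less often.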